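Start with what sits on the reacting atoms. The azide `C=CC[N:5]=[N+:2]=[N-:1]` carries an allyl group on N5; N2 is the middle nitrogen with the formal positive charge, and N1 is the free end with the formal negative charge. The alkene `[CH2:3]=[C:8](C)C` has two methyl groups on C8 and only hydrogens on C3, a plain methylene end. With labels the step is `C=CC[N:5]=[N+:2]=[N-:1].C[C:8](C)=[CH2:3]>>C=CC[N:5]1[N:2]=[N:1][CH2:3][C:8]1(C)C`.

Two new bonds close the ring. N5-C8 forms, joining the nitrogen that bears the allyl group to the carbon that bears both methyl groups. N1-C3 forms, joining the free nitrogen end to the methylene carbon. C8-C3 drops to a single bond, and so does N2-N5. The product `C=CCN1N=NCC1(C)C` is a ring of five members, with the allyl chain hanging untouched from nitrogen. At the saddle point the reacting atoms form a ring of five atoms.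

How high is the climb to that saddle point, and from where is it counted? A convention comes before any number: barriers are counted from the separated molecules; unless something else is named they are given in electronic energy, in the gas phase, at ωB97M-V/def2-TZVP//B3LYP-D3(BJ)/def2-SVP. On that footing the computed result is a 21.1 kcal/mol barrier in electronic energy above the separated molecules at ωB97M-V/def2-TZVP//B3LYP-D3(BJ)/def2-SVP in the gas phase.

The step has two reacting molecules. What does the climb look like once the two have come together? The calculation finds a 25.0 kcal/mol barrier in electronic energy above the complex of the two partners at ωB97M-V/def2-TZVP//B3LYP-D3(BJ)/def2-SVP in the gas phase.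

How far apart do the two starting points lie at the level that supplied the geometries? There, counted from the complex of the two partners the barrier in electronic energy at B3LYP-D3(BJ)/def2-SVP in the gas phase is 5.5 kcal/mol higher than counted from the separated molecules. One caution: in a basis of this size each partner borrows the other's basis functions once the two are close, which lowers the complex and the transition state by a few kcal/mol against the separated molecules (basis-set superposition).

Next question: what do other levels make of the same frozen geometries? Side by side, keeping the structures of the saddle point and of the minima on both sides as B3LYP-D3(BJ)/def2-SVP gave them, the barrier in electronic energy above the separated molecules in the gas phase is 14.1 kcal/mol at B3LYP-D3(BJ)/def2-SVP, 20.0 kcal/mol at M06-2X/6-311+G(d,p), 22.8 kcal/mol at ωB97X-D/def2-TZVP and 21.1 kcal/mol at ωB97M-V/def2-TZVP. Taking the shifts one at a time, set against B3LYP-D3(BJ)/def2-SVP, M06-2X/6-311+G(d,p)//B3LYP-D3(BJ)/def2-SVP raises the barrier, counted from the separated molecules, by 5.9 kcal/mol, both in electronic energy in the gas phase. Likewise, set against B3LYP-D3(BJ)/def2-SVP, ωB97X-D/def2-TZVP//B3LYP-D3(BJ)/def2-SVP raises the barrier, counted from the separated molecules, by 8.8 kcal/mol, both in electronic energy in the gas phase.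

What happens when a solvent model surrounds the molecules? For acetonitrile, going from the gas phase to the SMD (solvation model based on density) continuum model of acetonitrile at B3LYP-D3(BJ)/def2-SVP, in electronic energy, moves the barrier, counted from the separated molecules, by 0.7 kcal/mol, which counts as about the same. For toluene, going from the gas phase to the SMD (solvation model based on density) continuum model of toluene at B3LYP-D3(BJ)/def2-SVP, in electronic energy, moves the barrier, counted from the separated molecules, by 0.9 kcal/mol, which counts as about the same.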